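Begin at the reactant end of the path, before any bond has started to change. The step as drawn is `O=[C:6]1[CH2:2][C@@:4](c2cc(F)cc(F)c2)(C(F)(F)F)[O:7]1>>O=[C:6]=[CH2:2].Fc1cc(F)cc([C:4](C(F)(F)F)=[O:7])c1`. As drawn, from left to right, this step is a [2+2] cycloreversion of a beta-lactone to a ketene and a carbonyl compound.

What do you have on the left? One molecule, `O=[C:6]1[CH2:2][C@@:4](c2cc(F)cc(F)c2)(C(F)(F)F)[O:7]1`, with a four-membered ring of three carbons and one oxygen. Walk round that ring: C6 is joined to C2, C2 to C4, C4 to O7, and O7 back to C6. C6 also carries a carbonyl oxygen outside the ring, which makes it the carbonyl carbon of a cyclic ester, with O7 as the ester oxygen.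

What sits on each of these atoms? C2 is a methylene group, bearing two hydrogens. C4 bears no hydrogen: beyond its ring bonds to C2 and O7 it carries a trifluoromethyl group and a difluorophenyl group, and these four different neighbours make C4 the stereocentre of the drawing. The two fluorine atoms of that aryl group stand meta to the aryl carbon bonded to C4. O7 carries nothing beyond its two ring bonds.

And on the right? Two molecules. The ketene `[CH2:2]=[C:6]=O` holds C2, C6 and the carbonyl oxygen. The carbonyl compound `[O:7]=[C:4](c1cc(F)cc(F)c1)C(F)(F)F` holds C4, O7, the trifluoromethyl group and the difluorophenyl group.

Which bonds change? C2-C4 breaks and O7-C6 breaks, and these are opposite sides of the ring. The other two sides stay: C2-C6 rises to a double bond, and C4-O7 rises to a double bond. No new bond forms between atoms that were unbonded in the reactant.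

Now follow each atom to its product. The carbonyl oxygen stays on C6 as drawn, and C6 ends with double bonds on both sides, to C2 and to that oxygen. C2 keeps its two hydrogens and becomes the methylene end of the ketene. C4 keeps its two groups and has three neighbours in the product, with O7 doubly bonded, and the stereocentre is gone. Along the path, then, watch the two breaking bonds, C2-C4 and O7-C6.

A bond's progress is the share made of its change in Wiberg bond order from end to end of the path; the energies, electronic, in the gas phase, at B3LYP-D3(BJ)/def2-SVP, count from the minimum at the reactant end of the path. 53.1 kcal/mol is the barrier, +25.6 kcal/mol the reaction energy. The saddle point in numbers: C2-C4 2.12 Å (bond order 0.39) and O7-C6 1.92 Å (bond order 0.34). 63%: so far, on the mean, the two breaking bonds have come at the saddle point; over 143 steps of the class, computed alike, the median is 62%, and the middle eight tenths run from 55% to 68%: this step lies inside that span. Cut in two at their median reaction energy, +25.4 kcal/mol, these steps part so: the less uphill half has its saddle points at a median of 57%, the other half at 65%: in this class the bonds have come less far at the saddle points of the less uphill steps; this step is of the more uphill half. Beside two other classes computed alike, from the most downhill on, each with its median reaction energy and the median of how far the bonds have come at its saddle points: a 1,3-dipolar cycloaddition of an azomethine ylide to an alkene, 258 steps: -43.0 kcal/mol, 27%; a [2+2] cycloaddition of two ketenes to a cyclobutane-1,3-dione, 68 steps: -27.8 kcal/mol, 39%; this step's class, 143 steps: +25.4 kcal/mol, 62%. Within 7 points of the median of this step's class: there lie eight of ten or more of its steps, and so much a next step of the class has to allow for; less far the less uphill that next step is.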